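Notes to self on this step. In `C[CH:5]1C[C:1]1([NH2:6])C#N`, C1, C5 and a methylene carbon make a three-membered ring. C1 carries the cyano group and the amino nitrogen N6, and its ring neighbour C5 carries the methyl group. N6 holds H6, among others. The partner `[CH:2]#[CH:4]` brings C2 and C4, joined by a triple bond.

Now compare with the product `[H]/[N:6]=[C:1](/C#N)C[CH:5](C)[CH:4]=[CH2:2]`. Two bonds form, C2-H6 and C5-C4, and two break, N6-H6 and C5-C1. C1-N6 rises to a double bond, and C4-C2 is a double bond in the product. The three-membered ring is gone, and the cyano group is still on C1.

The saddle point and the minima on both sides were optimised at B3LYP-D3(BJ)/def2-SVP. At the saddle point the reacting atoms H6, N6, C1, C5, C4 and C2 form a ring of six atoms. Every other level here is a single point on those geometries.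

How high is this saddle point? And what number does each of the other levels put on it? The level is B3LYP-D3(BJ)/def2-SVP in the gas phase and the energies are given in electronic energy, unless something else is named; a barrier is counted from the separated molecules. On that footing, the calculation has a barrier of 43.0 kcal/mol in electronic energy above the separated molecules at B3LYP-D3(BJ)/def2-SVP in the gas phase. Next in line is a barrier of 50.1 kcal/mol in electronic energy above the separated molecules at B3LYP/def2-SVP//B3LYP-D3(BJ)/def2-SVP in the gas phase. The last entry is a barrier of 56.0 kcal/mol in electronic energy above the separated molecules at ωB97M-V/def2-TZVP//B3LYP-D3(BJ)/def2-SVP in the gas phase.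

Now the shifts, in the same order. At B3LYP-D3(BJ)/def2-SVP, in electronic energy, the D3(BJ) dispersion term lowers the barrier, counted from the separated molecules, by 7.1 kcal/mol. Then the second one: in electronic energy in the gas phase, the change from B3LYP-D3(BJ)/def2-SVP to ωB97M-V/def2-TZVP//B3LYP-D3(BJ)/def2-SVP raises the barrier, counted from the separated molecules, by 13.1 kcal/mol.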